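`CO[C:5](=[CH2:6])[CH2:8][O:2][C:1](C(F)(F)F)=[NH:9]`

What happens at the reacting atoms of this step, and how high is its barrier?

The ring in which the bonds change has six atoms at the saddle point, C1, O2, C8, C5, C6 and N9, and its shape there is a chair; it belongs to this reaction: `CO[C:5](=[CH2:6])[CH2:8][O:2][C:1](C(F)(F)F)=[NH:9]>>CO[C:5]([CH2:6][NH:9][C:1](C(F)(F)F)=[O:2])=[CH2:8]`.

As drawn, from left to right, this step is a [3,3]-sigmatropic rearrangement of an allylic imidate to an amide (the Overman type).

The reactant is one open-chain molecule. C5 bears a methoxy group, a double bond to the methylene end C6 and a single bond to the methylene carbon C8. C8 is joined to O2, and O2 to C1. C1 bears the trifluoromethyl group and a double bond to N9, and N9 carries one hydrogen.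

Across the step, N9-C6 forms and O2-C8 breaks. C1-O2 rises to a double bond, which gives the carbonyl group of the amide, and N9-C1 drops to a single bond. C5-C6 drops to a single bond, and C8-C5 rises to a double bond, which makes C8 the new methylene end on the methoxy-bearing C5.

In this class one molecule passes through the saddle point; its barriers here are measured from the reactant at its lowest located minimum, at B3LYP-D3(BJ)/def2-SVP, gas phase, on that level's own geometries and harmonic frequencies.

The energy that vibrations keep at absolute zero, the zero-point energy, differs between starting point and saddle point: that difference is added to the electronic barrier.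

-1.4 kcal/mol: that is the correction of this step, whose barrier is 36.2 kcal/mol in electronic energy and 34.8 kcal/mol with zero-point energy.

Over 226 counted steps of the class: a median correction of -1.2 kcal/mol, -1.7 kcal/mol to -0.9 kcal/mol for four in five; this step's correction lies inside that range.

With only the electronic barrier of a further step in hand: take off 1.2 kcal/mol, keep 0.5 kcal/mol as margin; at least four of five counted steps lay inside.

What the median correction gives here, 35.0 kcal/mol, misses the computed 34.8 kcal/mol by 0.2 kcal/mol: inside the margin.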